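A: What happens to the bonds of this ring, and what comes out of it?

B: Look at the drawing, `CCC[N:2]1[CH2:3][CH2:8][C:1]1=O>>CCC[N:2]=[C:1]=O.[CH2:3]=[CH2:8]`: a propyl group sits on N2, a carbonyl oxygen sits on C1, and C3 and C8 are methylene carbons with two hydrogens each. As drawn, from left to right, this step is a [2+2] cycloreversion of a beta-lactam to an alkene and an isocyanate. The reactant, `CCC[N:2]1[CH2:3][CH2:8][C:1]1=O`, is a four-membered ring. Its ring runs from N2 to C3, on to C8, on to C1 and back to N2. On the product side stand two separate molecules: propyl isocyanate, `CCC[N:2]=[C:1]=O`, and ethene, `[CH2:3]=[CH2:8]`. C8-C1 breaks, and C3-N2 breaks. C8-C3 rises to a double bond, and this bond joins the two carbons of the ethene. N2-C1 rises to a double bond. In the isocyanate, C1 is also double-bonded to its oxygen. The geometries come from B3LYP-D3(BJ)/def2-SVP and stay the same at both levels; a reaction energy is the difference between the separate, relaxed molecules of the two sides; the comparison is of electronic energies in the gas phase. This step's reaction energy is 16.7 kcal/mol at M06-2X/def2-TZVP and 18.7 kcal/mol at ωB97M-V/def2-TZVP; the shift is +2.0 kcal/mol. In this class, with 46 steps counted, the shift has a median of +2.5 kcal/mol, eight of ten from +1.6 kcal/mol to +3.2 kcal/mol; among those counted, this step lies inside that span. For a further step of this class, the estimate of the reaction energy at ωB97M-V/def2-TZVP is the value at M06-2X/def2-TZVP plus 2.5 kcal/mol; the margin is 0.9 kcal/mol, as far as that span reaches from the median; it is the shift's spread that the margin measures: how near either level comes to the true value is another matter. Worked on this step, 16.7 kcal/mol plus 2.5 kcal/mol makes 19.2 kcal/mol; at ωB97M-V/def2-TZVP the calculation gives 18.7 kcal/mol; 0.5 kcal/mol apart, inside the margin.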